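`C[C:7]#[N+:9][N-:3][C:2](F)=[CH2:8]>>C[C:7]1=[N:9][N:3]=[C:2](F)[CH2:8]1`

`COC(=O)c1ccc([C:2](=[CH2:8])[N-:3][N+:9]#[C:7]C)cc1>>COC(=O)c1ccc([C:2]2=[N:3][N:9]=[C:7](C)[CH2:8]2)cc1`

The two reactions drawn here belong to one class: read from left to right, each is a 1,5-electrocyclisation of an N-vinyl nitrile imine.

The two reactants differ at one position, the group on C2: a fluorine atom in the fluoro member, and in the 4-(methoxycarbonyl)phenyl member a benzene ring bonded to C2 through one ring carbon, with the ester group on the ring carbon para to that one. Everything else in the two drawings is common to both. Each reactant is an open, neutral chain. C7 bears a methyl group and is triply bonded to N9, which carries the formal positive charge; N9 is bonded to N3, which carries the formal negative charge; N3 is bonded to C2, and C2 is doubly bonded to the terminal methylene carbon C8. In both members the new bond C7-C8 forms, and no bond breaks as drawn. C7-N9 drops to a double bond, N3-C2 rises to a double bond, and C2-C8 drops to a single bond. The varied group therefore sits beside the new bond: C2 is directly bonded to C8, one of the two atoms being joined, and is itself one end of two bonds whose drawn order changes. Each product is an uncharged five-membered ring of C7, N9, N3, C2 and C8, with the methyl group on C7, the varied group on C2, and C8 as a ring methylene.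

For either member a barrier is the height above the reactant at its lowest located minimum; electronic energy and the level B3LYP-D3(BJ)/def2-SVP apply to every barrier here; each structure is the one optimised in the gas phase, with the solvent model added by a single-point calculation; which barrier is the lower is said only for gaps over 1.0 kcal/mol.

In the gas phase one finds a barrier of 19.1 kcal/mol for the fluoro member and of 17.2 kcal/mol for the 4-(methoxycarbonyl)phenyl member; the gap is 1.9 kcal/mol, and the lower barrier is the 4-(methoxycarbonyl)phenyl member's.

For the fluoro member the barrier in a conductor-like polarizable continuum model of toluene is 18.5 kcal/mol, for the 4-(methoxycarbonyl)phenyl member it is 17.2 kcal/mol: the two lie 1.3 kcal/mol apart, and the 4-(methoxycarbonyl)phenyl member has the lower barrier.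

Set against the gas phase, the conductor-like model of toluene moves the fluoro member's barrier by -0.6 kcal/mol and the 4-(methoxycarbonyl)phenyl member's by 0.0 kcal/mol; with its sign, as the 4-(methoxycarbonyl)phenyl member's barrier less the fluoro member's, the gap reads -1.9 kcal/mol and then -1.3 kcal/mol: a move of 0.6 kcal/mol.

Across 86 counted pairs of 59 reactions in this class, 0.3 kcal/mol is the median size of a barrier's move and 0.2 kcal/mol that of a gap's; eight of ten gaps move by 0.4 kcal/mol or less; counted over the 41 pairs whose gap is called in the gas phase: the same order in the conductor-like model of toluene in 32, the other order in none, too close to call in 9; this pair is among those counted.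

For a further pair of this class, what the gap is in the gas phase serves as the estimate in the conductor-like model of toluene, and eight of ten stay within 0.4 kcal/mol of that; a single barrier moves further, though by less than twice as much: 0.3 kcal/mol in the median against 0.2 kcal/mol; how true the continuum model is lies outside these numbers.

The gap of this pair moves by 0.6 kcal/mol, which lies beyond the 0.4 kcal/mol that covers eight cases of ten; the 4-(methoxycarbonyl)phenyl member has the lower barrier in the gas phase and in the conductor-like model of toluene alike: the order holds.

How often such an estimate holds was counted on some computed cases of the class; for further cases it may hold less often.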